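`COC(=O)[N-:5][N+:1](C)=[CH2:7].CO[CH:8]=[CH2:3]`

The groups next to the reacting atoms are a methoxycarbonyl group on N5, a methyl group on N1 and a methoxy group on C8, as drawn in `COC(=O)[N-:5][N+:1](C)=[CH2:7].CO[CH:8]=[CH2:3]>>COC(=O)[N:5]1[N:1](C)[CH2:7][C@H:8](OC)[CH2:3]1`.

As drawn, from left to right, this step is a 1,3-dipolar cycloaddition of an azomethine imine to an alkene.

What are the two molecules on the left? The first, `[CH2:7]=[N+:1](C)[N-:5]C(=O)OC`, is an open chain of three atoms, N5, N1 and C7. N5 bears a formal negative charge and N1 a formal positive charge, and N1 is double-bonded to the methylene carbon C7. The second, `[CH2:3]=[CH:8]OC`, is an alkene: C8 bears one hydrogen beside its methoxy group, and the other end, C3, is a methylene carbon.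

What stands on the right? The product `COC(=O)[N:5]1[CH2:3][C@@H:8](OC)[CH2:7][N:1]1C` is a saturated five-membered ring of two adjacent nitrogens and three carbons, with no formal charges. C8 is a stereocentre in it, with the configuration as drawn, and stands between two methylene carbons.

Which bonds differ between the two sides? Two bonds form. C7-C8 joins the carbon end of the three-atom chain to the methoxy-bearing alkene carbon, and N5-C3 joins the negatively charged nitrogen to the methylene end of the alkene. C7-N1 drops to a single bond, and C8-C3 drops to a single bond.

By reaction energy is meant the difference between the separate, relaxed molecules of the two sides; only the level of the energy changes: the geometries are those of B3LYP-D3(BJ)/def2-SVP; the energies are electronic, in the gas phase.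

From B3LYP/def2-SVP to B3LYP-D3(BJ)/def2-SVP this step's reaction energy goes from -39.8 kcal/mol to -46.3 kcal/mol; the shift is -6.5 kcal/mol.

Within the class, over 238 counted steps, the median shift is -8.8 kcal/mol, with eight of ten between -10.7 kcal/mol and -7.3 kcal/mol; among those counted, this step lies over that span.

On a further step of the class, take 8.8 kcal/mol off the value at B3LYP/def2-SVP, and the result estimates its reaction energy at B3LYP-D3(BJ)/def2-SVP, allowing 1.9 kcal/mol, as far as that span reaches from the median; it is the shift's spread that the margin measures: how near either level comes to the true value is another matter.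

For this step the rule yields -39.8 kcal/mol less 8.8 kcal/mol, that is -48.6 kcal/mol, against -46.3 kcal/mol at B3LYP-D3(BJ)/def2-SVP; 2.3 kcal/mol apart, outside the margin.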